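`c1ccc([C:3]2=[N:9][C@H:5](c3ccoc3)[CH2:2]2)cc1`

The bond that has to be broken is C2-C5, in this one reaction: `c1ccc([C:3]2=[N:9][C@H:5](c3ccoc3)[CH2:2]2)cc1>>c1ccc([C:3](/[N:9]=[CH:5]\c2ccoc2)=[CH2:2])cc1`. As drawn, from left to right, this step is a four-electron ring opening of a 1-azetine.

No bond has to be made between atoms that are not yet joined. Take the left side. The reactant is a four-membered ring of three carbons and one nitrogen, running C3, N9, C5, C2 and back to C3. C3 carries a phenyl group and has a double bond to N9. C5 carries one hydrogen and a furan ring, attached through a furan carbon that is not next to the furan oxygen. C5 is also a stereocentre, and the drawing gives it one defined configuration. C2 is a plain methylene carbon with two hydrogens and no substituent, and it links C3 to C5.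

One molecule stands on each side of the arrow, and no reagent is drawn. No atom is added or lost, and no bond to hydrogen changes. The phenyl group and the furan ring stay attached through the same bonds on both sides.

C2-C5 breaks, and the ring opens. C2-C3 rises to a double bond. N9-C5 rises to a double bond. C3-N9 drops to a single bond.

What is new in the product is an open chain with two double bonds, one on each side of N9. C2 is now a methylene end on C3, which still bears the phenyl group. C5 now bears just its hydrogen and the furan ring, and it is no longer a stereocentre. As drawn, C3 and the furan ring lie on the same side of N9-C5.

B3LYP-D3(BJ)/def2-SVP, gas phase, for energies, geometries and harmonic frequencies alike; in this class one molecule passes through the saddle point, and both barriers count from the reactant at its lowest located minimum. Zero-point energy is what a molecule's vibrations keep at absolute zero; a barrier takes in its change from starting point to saddle point. The barrier goes from 34.7 kcal/mol in electronic energy to 32.9 kcal/mol with zero-point energy: by -1.8 kcal/mol. Over 329 counted reactions of the class: a median of -1.8 kcal/mol, -2.1 kcal/mol to -1.5 kcal/mol for four in five. A margin of 0.3 kcal/mol around the electronic barrier less 1.8 kcal/mol took in at least four in five of these reactions: keep it for a further reaction. 34.7 kcal/mol less 1.8 kcal/mol leaves 32.9 kcal/mol; computed: 32.9 kcal/mol; the gap, 0.0 kcal/mol, lies inside the margin.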